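Here is the compound I mentioned, drawn as we have it: `C[O:10][c:1]1ccc[cH:4][c:3]1-[c:7]1[cH:2]ccn2nc(Nc3ccccc3)[n:9][c:6]21`

Start at the far end, at the anilino group: a phenyl ring with only hydrogens on it, attached to a nitrogen that keeps its own hydrogen. That nitrogen sits on the triazole carbon lying between a ring nitrogen and N9. Follow N9 to C6, where the triazole ring is fused to a pyridine ring, the pair sharing C6 and a bridgehead nitrogen. Take one step from C6 to C7, the pyridine carbon that carries the aryl group, and then cross the single bond C3-C7 into the benzene ring. That bond is the one to watch.

The motion is a biaryl-type turn through the plane. Around C3-C7, C1 bears a methoxy group, C4 bears a hydrogen, C6 belongs to a fused ring and C2 bears a hydrogen. The source of energies and structures is a neural network potential, OrbMol v2.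

The drawing still leaves several things open. Which atoms go past each other on the way through? How far out of line do the rings sit at each end of the motion? Does the bond between them alter along the way? How near does O10 come to H2, and H4 to N9? What does the crossing cost, and does either end come out ahead?

Going through the plane brings C1 past C2 and C4 past C6. The twist about C3-C7 reads 0° in the transition structure, against about 45° in the form it leaves and about 45° in the form it reaches. The potential was fitted to ωB97M-V in def2-TZVPD. Now the bond and its surroundings. In the form it leaves C3-C7 is 1.48 Å, at the saddle point 1.50 Å, in the form it reaches 1.48 Å. The angle C4-C3-C7 is 120° at all three points. At the saddle point, where C1 meets C2, O10···H2 is down to 1.98 Å. Where C4 passes C6, the nearest approach is H4···N9 at 2.05 Å.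

Values are gas-phase electronic energy, counted from the starting minimum. The crossing goes over a saddle point 4.0 kcal/mol above the start. One initial conformer lies behind the barrier. The end minus the start is 0.0 kcal/mol, too little to call one the lower. Only this passage was computed, not the one that brings C1 past C6.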